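Which bonds have to be made and broken in `C/[N:8]=[CH:1]/[O:7][C:3](=O)CC#N>>C[N:8]([CH:1]=[O:7])[C:3](=O)CC#N`?

As drawn, from left to right, this step is a Mumm rearrangement. Let us take it patiently, starting with the labels: N8-C3 forms and O7-C3 breaks. Beside these two, C1-N8 drops to a single bond and C1-O7 rises to a double bond. Now look at what carries those atoms in the reactant, an open chain. N8 bears a methyl group and is double-bonded to C1. C1 bears one hydrogen and O7, and O7 is bonded to C3. C3 is an acyl carbon: it bears a carbonyl oxygen and a methylene group that ends in the cyano group. In the product, N8 bears the methyl group, C1 and C3, and C1 is a formyl carbon with O7 as its carbonyl oxygen.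

The two barriers told here count from the reactant at its lowest located minimum; in this class one molecule passes through the saddle point; all at B3LYP-D3(BJ)/def2-SVP in the gas phase, the geometries and harmonic frequencies too. Vibrations keep half a quantum each even at absolute zero: the zero-point energy; its change on the way to the saddle point goes into the barrier. A barrier of 18.2 kcal/mol with zero-point energy stands beside this step's electronic barrier of 19.1 kcal/mol: the correction is -0.9 kcal/mol. Over 155 counted steps of the class: a median correction of -0.8 kcal/mol, -1.1 kcal/mol to -0.6 kcal/mol for four in five; this step's correction lies inside that range. To estimate a further step of this class, take 0.8 kcal/mol off its electronic barrier and expect to be within 0.3 kcal/mol, as for at least four in five counted steps. For this step the median correction gives 18.3 kcal/mol, the computed barrier 18.2 kcal/mol: a gap of 0.1 kcal/mol, inside the margin.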